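Let us look at what is on the board: `O=C1CCC[C:4](Cl)=[CH:1]1.FC(F)(F)[C:9](=[O:10])[O:2][OH:5]>>O=C1CCC[C@@:4]2(Cl)[C@@H:1]1[O:5]2.FC(F)(F)[C:9]([OH:10])=[O:2]`. The enone `O=C1[CH:1]=[C:4](Cl)CCC1` has its double bond between C1 and C4. C1 bears a hydrogen and stands next to the ketone carbonyl, and C4 bears the chlorine. Its partner `[O:10]=[C:9]([O:2][OH:5])C(F)(F)F` is a peroxy acid, with H5 on O5, O5 on O2 and O2 on C9, and C9 also carries the carbonyl oxygen O10. In the second reaction `C[C:9](=[O:10])[O:2][OH:5]` takes its place. The one change is the group on C9: trifluoromethyl in one member, methyl in the other. C1-O5, C4-O5 and H5-O10 must form; O5-H5 and O5-O2 must break. The varied group sits on C9, and C9 is bonded to both O2 and O10, each of which gains or loses a bond.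

From the structures the forecaster reasoned that the ketone and the chlorine would leave this alkene a weak nucleophile. The forecaster thought the trifluoromethyl group would withdraw electron density through its bonds and make the peroxide oxygen more electrophilic. It reasoned that this group would also stabilize the departing carboxylate and that the methyl group would do the opposite. The forecaster argued that a deactivated alkene should make the barrier especially sensitive to the oxidant. The forecaster expected the trifluoromethyl member to have the lower barrier, and it guessed a definite size for the gap.

The level here is ωB97M-V/def2-TZVP//B3LYP-D3(BJ)/def2-SVP in the gas phase and the kind of energy electronic energy, save where another is named; a barrier is measured from the separated molecules. The blind forecast that the trifluoromethyl member would have the lower barrier holds: the barrier in electronic energy above the separated molecules at ωB97M-V/def2-TZVP//B3LYP-D3(BJ)/def2-SVP in the gas phase for the trifluoromethyl member, 21.9 kcal/mol, is lower than that for the methyl member, 28.4 kcal/mol. On the size of the gap, the blind forecast of 5.0 kcal/mol for the gap by which the trifluoromethyl member would lie below the other, both barriers taken in electronic energy above the separated molecules at ωB97M-V/def2-TZVP//B3LYP-D3(BJ)/def2-SVP in the gas phase, came out 1.5 kcal/mol too small, which counts as a hit. Between the two members, the barrier in electronic energy above the separated molecules at ωB97M-V/def2-TZVP//B3LYP-D3(BJ)/def2-SVP in the gas phase of the methyl member lies 6.5 kcal/mol above that of the trifluoromethyl member.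

Now we draw the two saddle points side by side. A word on terms: by bond order is meant the Wiberg bond order in the IAO basis, at B3LYP-D3(BJ)/def2-SVP. O2 stands on C9. The bond to ask about next is O5-O2. O5-O2 at the transition state of the methyl member, 1.92 Å, is longer than that bond at the transition state of the trifluoromethyl member, 1.87 Å. Each member also lets us place that bond against the new bond to H5: at the transition state of the trifluoromethyl member, O5-O2 is further along than H5-O10, and at the transition state of the methyl member, H5-O10 is less advanced than O5-O2.

Now we follow H5 from O5 to O10. H5-O10 at the transition state of the methyl member, 1.51 Å, is shorter than that bond at the transition state of the trifluoromethyl member, 1.66 Å, and the share of its change in bond order that O5-H5 has made at the transition state of the methyl member, 18%, is larger than that at the transition state of the trifluoromethyl member, 6%. H5-O10 and O5-H5 are about equally far along at the transition state of the methyl member. The two members are about the same in the C4-O5 distance, the O5-H5 distance, the share of its change in bond order that C4-O5 has made, the share of its change in bond order that H5-O10 has made and the share of its change in bond order that O5-O2 has made, all at the transition state.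

That leaves the alkene carbons. We take C1, the carbon next to the ketone. C1-O5 at the transition state of the trifluoromethyl member, 2.00 Å, is longer than that bond at the transition state of the methyl member, 1.89 Å, and the share of its change in bond order that C1-O5 has made at the transition state of the methyl member, 47%, is larger than that at the transition state of the trifluoromethyl member, 40%. C4 bears the chlorine, and each member has its own pair of distances to O5. C4-O5 at the transition state of the trifluoromethyl member, 2.16 Å, is longer than C1-O5, 2.00 Å, and C4-O5 at the transition state of the methyl member, 2.16 Å, is longer than C1-O5, 1.89 Å. Standing back from the single bonds, the transition state is early in both members.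

At the end of the path C1 and C4 share O5, and the former H5 sits on O10. The reaction energy in electronic energy between the separate, relaxed molecules of the two sides at ωB97M-V/def2-TZVP//B3LYP-D3(BJ)/def2-SVP in the gas phase for the methyl member, -46.3 kcal/mol, is higher than that for the trifluoromethyl member, -49.7 kcal/mol.

Does the barrier go along with the C1-O5 distance at the transition state?

In this pair the lower barrier in electronic energy above the separated molecules at ωB97M-V/def2-TZVP//B3LYP-D3(BJ)/def2-SVP in the gas phase goes with the longer C1-O5 distance at the transition state.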